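How high is the barrier in this step? We will reach the answer by way of the drawing, and we begin by looking at it.

`[Pd+:1]<-1(<-[P:5](C)(C)c2c(cccc2)[P:3]1(C)C)[C@H:4](C(=O)OC)[CH2:6]c1cccc(c1N(C)c1cc2cccnc2cc1)Cl>>[PdH+:1]<-1<-2(<-[CH:6](c3c(N(C)c4cc5c(cc4)nccc5)c(Cl)ccc3)=[CH:4]2C(=O)OC)<-[P:5](C)(C)c2c([P:3]1(C)C)cccc2`

An arrow marks a ligand atom that lends electrons to the metal, and neighbouring carbons with arrows are held side-on as one unit. The drawing shows a beta-hydride elimination at cationic palladium. In the starting complex Pd1 holds bis(dimethylphosphino)benzene. P3 and P5 each carry methyl groups and sit on neighbouring carbons of one benzene ring, and together they complete a ring through Pd1. The source of both energies and geometries is the neural network potential OrbMol v2.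

Now read the organic partner on the metal. C4 is bonded to Pd1 and bears a methyl ester. C6 is bonded to C4 and bears H6 and an aromatic ring. On that ring, the carbon beside the attachment point carries a nitrogen with a methyl group and a quinoline unit, and the next carbon along carries chlorine. That aromatic part stays as drawn through the step; the atoms that move are H6, C6 and C4, around the metal. As drawn, Pd1-H6 forms, and C6-H6 breaks; C6 joins Pd1 as part of the bound alkene.

What does the drawing leave open? Does anything besides C4 already touch the metal at the start? The drawing omits it, but at the start H6 and C6 are already held by Pd1, an agostic contact. Which atoms face each other across the metal? At the start C4 stands across Pd1 from P3, at the end the former H6 from P5, and no rearranged form was examined. How do the ester and the aromatic ring lie on the new alkene? At the end the two groups on the bound alkene stand on opposite sides of the double bond. And what charge does the whole carry? The whole holds one positive charge overall, with no counterion.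

Now the shape, point by point, beginning with the atom in transit. C6-H6 is 1.21 Å at the outset and 1.73 Å at the top. Pd1-H6 runs from 1.59 Å at the top to 1.57 Å at the finish. Then come the carbons that become the alkene. Pd1-C6 moves from 2.33 Å at the outset to 2.28 Å at the top. Pd1-C4 passes from 2.05 Å through 2.15 Å at the top to 2.25 Å. C4-C6 is 1.49 Å at the outset, 1.41 Å at the top and 1.37 Å at the finish. Last, the chelating ligand has its turn. Pd1-P5 passes from 2.25 Å at the outset to 2.32 Å at the top and to 2.35 Å at the finish. At the top Pd1-P3 measures 2.26 Å; it is 2.32 Å at the outset and 2.23 Å at the finish. The angle P3-Pd1-H6 passes from 89° at the top to 76° at the finish.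

That leaves the energies, and first the level behind them. OrbMol v2 imitates ωB97M-V/def2-TZVPD; a small network taught at this level on similar steps corrected the electronic energies. Zero-point energy is missing from the electronic energies, and a hydrogen moves in this step. Counting starts at the starting form, in gas-phase electronic energy. The answer to the opening question is a 4.6 kcal/mol barrier. One initial conformer lies behind the barrier. The second minimum sits 3.0 kcal/mol above the first. In one direction, forward or back, the barrier lies near the method's error.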